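In `C1CC[S:6]C1.C1CC1[C:7](=[O:2])[O:4][OH:1]>>C1CC[S:6](=[O:1])C1.C1CC1[C:7]([OH:2])=[O:4]`, sulfur S6 sits in a saturated five-membered ring between two methylene carbons and carries no other substituent. Carbon C7 of the peracid stands on a cyclopropane ring; it bears O2 by a double bond and O4 by a single bond, and O4 is joined to O1, which carries H1. The cyclopropane carbon attached to C7 bears one hydrogen and two ring methylene carbons. Neither reactant carries a formal charge, and O1-O4 is the only oxygen-oxygen bond in the two molecules. As drawn, from left to right, this step is an oxidation of a sulfide or thiophene at sulfur by a peracid. Six named atoms take part: S6, O1, O2, O4, C7 and H1. Two bonds form and two break. S6-O1 forms and O1-O4 breaks, which hands O1 from the peracid to the sulfur. O1-H1 breaks and H1-O2 forms, which places H1 on the oxygen that was the carbonyl oxygen of the peracid. Within the same unit, O4-C7 rises to a double bond and C7-O2 drops to a single bond, and the two oxygens on C7 exchange roles: O4, a peroxide oxygen in the reactant, is the carbonyl oxygen of the product, and O2 is its hydroxyl oxygen. What is new on the product side is the sulfoxide `[O:1]=[S:6]1CCCC1`, whose sulfur S6 bears O1 in addition to its two ring carbons, and the carboxylic acid `[O:4]=[C:7]([OH:2])C1CC1`, whose carbon C7 still stands on the cyclopropane ring. Geometries from B3LYP-D3(BJ)/def2-SVP; on them electronic energies in the gas phase, barriers from the separated molecules. The barrier of this step: 17.5 kcal/mol at M06-2X/def2-TZVP; 14.4 kcal/mol at ωB97M-V/def2-TZVP; the move, -3.1 kcal/mol. Of its class 68 steps are computed alike: for them that move has a median of -3.1 kcal/mol, and eight of ten lie between -3.6 kcal/mol and -2.9 kcal/mol: this step lies inside that span. Add the class's median to a barrier at M06-2X/def2-TZVP: in eight of ten or more of these steps the sum lay within 0.5 kcal/mol of the barrier at ωB97M-V/def2-TZVP; on a next step of the class allow for as much. On this step itself 17.5 kcal/mol with the median added gives 14.4 kcal/mol, 0.0 kcal/mol from the 14.4 kcal/mol at ωB97M-V/def2-TZVP: within that allowance; without the median added the miss is 3.1 kcal/mol; this step is one of the 68 steps counted.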